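`C[C:2]1=[CH:1]C[CH:5]=[CH:9]1.C[C:4]#[C:3]C#N`

The ring to watch holds the six reacting atoms at the saddle point, C1, C2, C9, C5, C4 and C3, in this reaction: `C[C:2]1=[CH:1]C[CH:5]=[CH:9]1.C[C:4]#[C:3]C#N>>C[C:2]1=[CH:9][C@H:5]2C[C@@H:1]1[C:3](C#N)=[C:4]2C`. The step drawn here, read from left to right, is a Diels-Alder reaction with an alkyne as the dienophile.

Reading it as a synthetic chemist, I start with the partners. The five-membered ring of `C[C:2]1=[CH:1]C[CH:5]=[CH:9]1` carries one methyl group, on C2, and has its two double bonds at C1-C2 and C9-C5. The alkyne `C[C:4]#[C:3]C#N` has a cyano group on C3 and a methyl group on C4. Two bonds form, C1-C3 and C5-C4. C2-C9 rises to a double bond. C1-C2 drops to a single bond, and C9-C5 drops to a single bond as well. C3-C4 is drawn triple in the alkyne and double in the product. The methylene carbon between C1 and C5 ends up as a one-carbon bridge across the new ring system.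

The saddle point and the minima on both sides were optimised at B3LYP-D3(BJ)/def2-SVP, and every other level is a single point on those geometries. What does a planner get from each level? How high is the barrier at each, and how much does the number shift from one to the next?

What follows is electronic energy at B3LYP-D3(BJ)/def2-SVP in the gas phase, with each barrier counted from the separated molecules, wherever nothing else is named. Take the shifts in turn. To begin with, going from B3LYP-D3(BJ)/def2-SVP to PBE0-D3(BJ)/def2-SVP//B3LYP-D3(BJ)/def2-SVP, in electronic energy in the gas phase, lowers the barrier, counted from the separated molecules, by 2.4 kcal/mol. For the remaining level, going from B3LYP-D3(BJ)/def2-SVP to ωB97M-V/def2-TZVP//B3LYP-D3(BJ)/def2-SVP, in electronic energy in the gas phase, raises the barrier, counted from the separated molecules, by 4.9 kcal/mol.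

Now for the barriers themselves: the barrier in electronic energy above the separated molecules in the gas phase, always with the saddle point and the minima on both sides as optimised at B3LYP-D3(BJ)/def2-SVP, comes to 13.5 kcal/mol at B3LYP-D3(BJ)/def2-SVP, 11.1 kcal/mol at PBE0-D3(BJ)/def2-SVP and 18.4 kcal/mol at ωB97M-V/def2-TZVP.

What about the far end of the path, with the bridged product formed? The step carries a -37.0 kcal/mol reaction energy at B3LYP-D3(BJ)/def2-SVP in the gas phase, in electronic energy, between the separate, relaxed molecules of the two sides. Next in the same order stands a -47.3 kcal/mol reaction energy at PBE0-D3(BJ)/def2-SVP//B3LYP-D3(BJ)/def2-SVP in the gas phase, in electronic energy, between the separate, relaxed molecules of the two sides. The last entry is a -39.1 kcal/mol reaction energy at ωB97M-V/def2-TZVP//B3LYP-D3(BJ)/def2-SVP in the gas phase, in electronic energy, between the separate, relaxed molecules of the two sides.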